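Let us put the drawing on the board: `c1(cc2c(cc1)n(c(CO[C@H]1[C@H:2]([O:8][C:1](=[O:3])C)[C@H:9](OC=C1)CO)n2)C)C(=O)O>>C[C:1]([OH:3])=[O:8].O1C=C[C@H]([CH:2]=[C:9]1CO)OCc1n(C)c2c(n1)cc(cc2)C(O)=O`. On C2 sits the acetate, joined through O8, with C1 as its carbonyl carbon and O3 as its carbonyl oxygen. The neighbouring ring carbon C9 carries H9, the hydroxymethyl group and the ring oxygen. The other neighbour of C2 is the ring carbon with the ether oxygen, and from that oxygen a methylene group links the benzimidazole with its carboxylic acid. The ring as drawn has six atoms, one of them oxygen.

The reaction is a loss of acetic acid from an acetate.

Now we compare the two sides of the arrow. O3-H9 forms, while O8-C2 and C9-H9 break. C1-O3 becomes a single bond, C1-O8 becomes a double bond, and C2-C9 rises to a double bond. In the products, acetic acid carries the former H9 on O3, and the ring keeps its other double bond.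

What should the structures lead us to think? The forecaster pictured one cyclic transfer with O3 pulling H9 off C9. The forecaster expected partial positive charge to build on C2. It reasoned that the oxygens on the flanking carbons would disfavour that charge. It also reasoned that the ring would restrict the ideal arrangement somewhat. The forecaster concluded that these penalties would push the barrier slightly upward. To the forecaster, H9 should be about equally shared between C9 and O3 at the saddle. It thought the acetate would be a strong base with its developing charge.

So we draw the geometries side by side. The reactant has O8-C2 at 1.44 Å at the start of the path, with C9-H9 of length 1.09 Å at the start of the path. The saddle point shows 1.35 Å for O3-H9 and 2.00 Å for O8-C2 and 1.29 Å for C9-H9 at the transition state.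

On the oxygen side, the guess of 1.30 Å for O3-H9 ended up 0.05 Å too short. The guess of 1.31 Å for C9-H9 ended up 0.02 Å too long.

What do the bonds themselves look like in that picture? The bond orders are Wiberg's, by GFN2-xTB. For the moving hydrogen we have a bond order of 0.34 for O3-H9 at the saddle point and a bond order of 0.46 for C9-H9. Around the acetate carbon we find a bond order of 1.44 for C1-O3 and a bond order of 1.46 for C1-O8. In the ring we read a bond order of 0.31 for O8-C2 and a bond order of 1.34 for C2-C9.

How high is the climb? Behind the energies and coordinates stands a neural network potential, OrbMol v2. The potential aims to copy ωB97M-V/def2-TZVPD. Electronic energies were corrected by a small network trained on similar steps at the potential's target DFT level. Counting starts at the starting minimum, with gas-phase free energy (298 K, 1 atm, Grimme's treatment of low modes). The step costs an activation barrier of 49.7 kcal/mol. The blind forecast of 46.0 kcal/mol for the barrier ended up 3.7 kcal/mol too low. The path started from a single initial conformer.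

And the balance of the whole step? Here the calculation returns an energy change of -0.9 kcal/mol between the path's two minima, where the products lie together as one complex. Thermal terms stem from the potential without the correction.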